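In the step `N[C:5](N[CH2:7][OH:2])=[O:4]>>N[CH:5](N[CH:7]=[O:2])[OH:4]`, C5 is a carbonyl carbon that bears an amino group and the doubly bonded oxygen O4. A nitrogen links C5 to C7, a carbon that bears the hydroxyl group made up of O2 and H2, the hydrogen H7 and one further hydrogen. Two hydrogens have to find new partners: H7 leaves C7 for C5, and H2 leaves O2 for O4. C5-H7 and O4-H2 form, while C7-H7 and O2-H2 break. C7-O2 rises to a double bond and C5-O4 drops to a single bond. The carbon C7 ends up as a formyl carbon on the nitrogen, and C5 ends up bearing a hydroxyl group and the former H7.

The saddle point of this step was optimised at B3LYP-D3(BJ)/def2-SVP in gas phase, along with the minima on both sides. At that saddle point the reacting atoms form a ring of six atoms: C5, H7, C7, O2, H2 and O4. Every other level here is a single point on those geometries. How high is this barrier, and how far does the number differ from level to level? What follows is electronic energy at B3LYP-D3(BJ)/def2-SVP in the gas phase wherever nothing else is named, with each barrier counted from the minimum at the reactant end of the path.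

The level that shares its basis set with the geometry's own opens the series: going from B3LYP-D3(BJ)/def2-SVP to B3LYP/def2-SVP//B3LYP-D3(BJ)/def2-SVP, in electronic energy in the gas phase, moves the barrier, counted from the minimum at the reactant end of the path, by 0.3 kcal/mol, which counts as about the same. Next come two levels that share a basis set with each other: going from B3LYP-D3(BJ)/def2-SVP to M06-2X/def2-TZVP//B3LYP-D3(BJ)/def2-SVP, in electronic energy in the gas phase, raises the barrier, counted from the minimum at the reactant end of the path, by 4.3 kcal/mol. The remaining level completes the series: going from B3LYP-D3(BJ)/def2-SVP to ωB97M-V/def2-TZVP//B3LYP-D3(BJ)/def2-SVP, in electronic energy in the gas phase, raises the barrier, counted from the minimum at the reactant end of the path, by 2.5 kcal/mol.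

The barriers themselves stand in the same sequence, headed by the geometry's own level: with the saddle point and the minima on both sides kept as optimised at B3LYP-D3(BJ)/def2-SVP, the barrier in electronic energy above the minimum at the reactant end of the path in the gas phase comes to 70.2 kcal/mol at B3LYP-D3(BJ)/def2-SVP, 70.6 kcal/mol at B3LYP/def2-SVP, 74.5 kcal/mol at M06-2X/def2-TZVP and 72.8 kcal/mol at ωB97M-V/def2-TZVP.

What separates the two ends of the path? For this step the calculation finds a reaction energy in electronic energy between the minima at the two ends of the path at B3LYP-D3(BJ)/def2-SVP in the gas phase that comes to 15.3 kcal/mol, and beside it stands a reaction energy in electronic energy between the minima at the two ends of the path at B3LYP/def2-SVP//B3LYP-D3(BJ)/def2-SVP in the gas phase that comes to 15.0 kcal/mol. The two remaining levels give a reaction energy in electronic energy between the minima at the two ends of the path at M06-2X/def2-TZVP//B3LYP-D3(BJ)/def2-SVP in the gas phase that comes to 15.7 kcal/mol and a reaction energy in electronic energy between the minima at the two ends of the path at ωB97M-V/def2-TZVP//B3LYP-D3(BJ)/def2-SVP in the gas phase that comes to 15.1 kcal/mol.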